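Bonds to make and break, by label, in the step as drawn: `CC(C)(C)C[C@:7]1([O:8]C)[N:1]=[N:5]1>>CC(C)(C)C[C:7][O:8]C.[N:1]#[N:5]`. The step drawn here, read from left to right, is a loss of dinitrogen from a diazirine to a carbene. C7-N1 and C7-N5 break, and the drawing marks no new bond between atoms that start apart. The reactant, `C[O:8][C:7]1(CC(C)(C)C)[N:1]=[N:5]1`, is a three-membered ring of C7, N1 and N5, with N1 and N5 joined by a double bond. C7 is the one carbon of that ring, and it carries two substituents outside it: a methoxy group, bound through O8, and a neopentyl group, bound through its methylene carbon. Both broken bonds start at C7, and N1 and N5 leave it as one molecule. That molecule is `[N:1]#[N:5]`, where N1 and N5 are joined by a triple bond. The other product is the carbene `C[O:8][C:7]CC(C)(C)C`: C7 there has two neighbours, O8 and the methylene carbon, and no formal charge is drawn on it. The level is B3LYP-D3(BJ)/def2-SVP throughout, and the kind of energy is electronic; every barrier is taken from the reactant at its lowest located minimum; every structure stays as optimised in the gas phase; a solvent model changes the energy alone. For this step a barrier of 26.9 kcal/mol in a conductor-like polarizable continuum model of acetonitrile stands beside one of 27.2 kcal/mol in the SMD (solvation model based on density) continuum model of acetonitrile: the change of model shifts the barrier by +0.3 kcal/mol. Taking the 105 counted steps of the class together, the barrier shifts by a median of +0.6 kcal/mol, in eight of ten steps by +0.1 kcal/mol to +1.0 kcal/mol; this step, itself counted, lies within that span. If a further step of this class is in question, add 0.6 kcal/mol to its barrier in the conductor-like model of acetonitrile to estimate the one in the SMD model of acetonitrile; that estimate has a margin of 0.5 kcal/mol (so far does the span reach from its median); the margin is on the shift alone, not on how true either model is; at 0.5 kcal/mol the margin is over half of the median's 0.6 kcal/mol: the rule says which way the barrier shifts rather than how far. On the present step 26.9 kcal/mol plus 0.6 kcal/mol comes out at 27.5 kcal/mol; in the SMD model of acetonitrile the calculation finds 27.2 kcal/mol, so that 0.3 kcal/mol lies between the two, inside the margin; the barrier in the conductor-like model of acetonitrile, left as it is, lies just as far from the value computed in the SMD model of acetonitrile, 0.3 kcal/mol.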